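`COC(=O)C[N+:3](=[CH2:5])[O-:7].CO[CH:8]=[CH2:2]`

Look at what is drawn before you think about energies. The dipole `COC(=O)C[N+:3](=[CH2:5])[O-:7]` carries a methylene bearing an ester group on N3, and its two ends are C5 and O7. The alkene partner has a bare methylene end, C2, and a second carbon, C8, which holds the group we vary: methoxy in `CO[CH:8]=[CH2:2]` and formyl in `O=C[CH:8]=[CH2:2]`. Which bonds are at stake? The methoxy reaction is drawn `COC(=O)C[N+:3](=[CH2:5])[O-:7].CO[CH:8]=[CH2:2]>>COC(=O)C[N:3]1[CH2:5][C@@H:8](OC)[CH2:2][O:7]1`, and the formyl reaction is drawn `COC(=O)C[N+:3](=[CH2:5])[O-:7].O=C[CH:8]=[CH2:2]>>COC(=O)C[N:3]1[CH2:5][C@H:8](C=O)[CH2:2][O:7]1`. You can read off that C5-C8 forms and O7-C2 forms, closing a ring of five atoms. The varied group therefore sits directly on C8, an atom that gains a bond.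

What would you expect from these drawings alone? The forecaster reasoned that the ester-bearing methylene on N3 would make C5 more electrophilic and O7 a weaker nucleophile. It expected the methoxy group to push density into the alkene and, mistakenly, to make C8 the nucleophilic end that suits C5; in a vinyl ether the nucleophilic end is the far carbon, C2. With the formyl group the forecaster thought the alkene would be poor in electrons, and that the reaction would lean on the weakened nucleophile O7 attacking C2. The forecaster concluded that the methoxy member would have the lower barrier, and that the formyl member would lie above it by a stated gap.

Unless something else is named, barriers are counted from the separated molecules and given in electronic energy, in the gas phase, at ωB97M-V/def2-TZVP//B3LYP-D3(BJ)/def2-SVP. The members are compared by their exo transition states, and the endo ones are left out. The blind forecast that the methoxy member would have the lower barrier does not hold: the barrier in electronic energy above the separated molecules at ωB97M-V/def2-TZVP//B3LYP-D3(BJ)/def2-SVP in the gas phase for the formyl member, 7.2 kcal/mol, is lower than that for the methoxy member, 17.9 kcal/mol. On the size of the gap, the blind forecast of 2.0 kcal/mol for the gap by which the methoxy member would lie below the other, both barriers taken in electronic energy above the separated molecules at ωB97M-V/def2-TZVP//B3LYP-D3(BJ)/def2-SVP in the gas phase, came out 12.7 kcal/mol too large.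

What does swapping the group do to the barrier, then? The barrier in electronic energy above the separated molecules at ωB97M-V/def2-TZVP//B3LYP-D3(BJ)/def2-SVP in the gas phase of the formyl member lies 10.7 kcal/mol below that of the methoxy member.

Now open up the two transition states. Where do you look? Begin with the bond at the changed atom: C5-C8 at the transition state of the methoxy member, 2.11 Å, is shorter than that bond at the transition state of the formyl member, 2.27 Å. Then turn to the methylene end of the alkene, where O7-C2 at the transition state of the methoxy member, 2.09 Å, is longer than that bond at the transition state of the formyl member, 1.99 Å.

How does each transition state sit along its path? Before you answer, note that the charges are IAO charges and the bond orders are of Wiberg's kind, in the IAO basis, at B3LYP-D3(BJ)/def2-SVP. On position, the transition state of the methoxy member is central, and the transition state of the formyl member is early.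

And the charges on the reacting atoms? Stay with the atom that bears the group: the charge on C8 at the transition state of the methoxy member, 0.03 e, is more positive than that at the transition state of the formyl member, -0.25 e. Its neighbour in the alkene comes next: the charge on C2 at the transition state of the formyl member, -0.18 e, is more positive than that at the transition state of the methoxy member, -0.27 e. On the dipole's carbon, the charge on C5 at the transition state of the methoxy member, -0.20 e, is more negative than that at the transition state of the formyl member, -0.16 e. On the dipole's oxygen, the charge on O7 at the transition state of the methoxy member, -0.43 e, and that at the transition state of the formyl member, -0.41 e, are about the same.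

Where does each path end? The methoxy member comes to a reaction energy for the methoxy member of -32.9 kcal/mol in electronic energy between the separate, relaxed molecules of the two sides at ωB97M-V/def2-TZVP//B3LYP-D3(BJ)/def2-SVP in the gas phase. The formyl member comes to a reaction energy for the formyl member of -33.9 kcal/mol in electronic energy between the separate, relaxed molecules of the two sides at ωB97M-V/def2-TZVP//B3LYP-D3(BJ)/def2-SVP in the gas phase.

Now put the pair of barriers from the geometry calculation in front of you: the barrier in electronic energy above the separated molecules at B3LYP-D3(BJ)/def2-SVP in the gas phase for the methoxy member, 12.1 kcal/mol, is higher than that for the formyl member, 2.5 kcal/mol.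

Does the O7-C2 distance at the transition state go along with the barrier here?

In this pair the lower barrier in electronic energy above the separated molecules at ωB97M-V/def2-TZVP//B3LYP-D3(BJ)/def2-SVP in the gas phase goes with the shorter O7-C2 distance at the transition state.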